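The reacting atoms of this case can be read off the drawing. In the nitrone `C=C/[CH:5]=[N+:4](/C)[O-:2]`, C5 carries a vinyl group and is doubly bonded to N4; N4 bears a methyl group and a formal positive charge, and O2, bonded to N4, bears the formal negative charge. In the imine `CC/[CH:6]=[N:9]/C`, C6 carries an ethyl group and is doubly bonded to N9, which bears a methyl group. The step as drawn is `C=C/[CH:5]=[N+:4](/C)[O-:2].CC/[CH:6]=[N:9]/C>>C=C[C@@H:5]1[N:4](C)[O:2][N:9](C)[C@H:6]1CC`. As drawn, from left to right, this step is a 1,3-dipolar cycloaddition of a nitrone to an imine. This way round is one of two ways in which these two partners could add; calculation alone does not settle which way such partners take in an experiment.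

Setting the two sides against each other, two bonds form, C5-C6 and O2-N9. C5-N4 drops to a single bond, and C6-N9 drops to a single bond. The product `C=C[C@H:5]1[C@H:6](CC)[N:9](C)[O:2][N:4]1C` holds a ring of five atoms, in the sequence C5, N4, O2, N9, C6, with the vinyl group on C5 and the ethyl group on C6. The calculation follows the endo arrangement, with the ethyl group on C6 pointing to the side of N4.

What the structures leave open is the height of the barrier and the place of the transition state on the path. For the energies that come now, the level is B3LYP-D3(BJ)/def2-SVP in the gas phase, the energies are given in electronic energy and a barrier is counted from the complex of the two partners, unless something else is named. For the bonds, bond orders are Wiberg bond orders in the IAO basis.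

The path has a stretch in which the bonds change, and the atoms to look at along it are C5, C6, O2 and N9. Where do they stand near its start? 4% of the way along the stretch of the path in which the bonds change, the electronic energy at B3LYP-D3(BJ)/def2-SVP in the gas phase lies 13.5 kcal/mol above the complex of the two partners; C5-C6 measures 2.56 Å (bond order 0.06), O2-N9 measures 2.48 Å (0.05).

Where does the transition state lie? The transition state is reached at 57% of the stretch of the path in which the bonds change. How far have the bond changes come there? Judged by how far the bond changes have come at the transition state, 51% on average (under 40% early, over 60% late), the transition state is central; the per cent of the stretch says where it lies on the way, which is another measure. How high does the transition state stand? The calculation finds a barrier that comes to 32.8 kcal/mol in electronic energy above the complex of the two partners at B3LYP-D3(BJ)/def2-SVP in the gas phase. Beside it stands a barrier that comes to 34.5 kcal/mol in electronic energy above the complex of the two partners at ωB97M-V/def2-TZVP//B3LYP-D3(BJ)/def2-SVP in the gas phase. The path has a single stage.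

On the other side of the transition state, C5-C6 and O2-N9 are again the bonds to look at. 77% of the way along the stretch of the path in which the bonds change, the electronic energy at B3LYP-D3(BJ)/def2-SVP in the gas phase lies 29.4 kcal/mol above the complex of the two partners; C5-C6 measures 1.67 Å (bond order 0.82), O2-N9 measures 1.90 Å (0.59). The point at 77% of that stretch is not the path's end: its energy stands 9.0 kcal/mol above the minimum at the product end of the path. The step comes with a 20.4 kcal/mol reaction energy in electronic energy between the minima at the two ends of the path at B3LYP-D3(BJ)/def2-SVP in the gas phase. This step's reaction energy is better taken from ωB97M-V/def2-TZVP, which on the same geometries gives +11.5 kcal/mol.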